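Start with the groups on the chain in `C[Si](C)(C)/[C:2]([CH:3]=[CH2:6])=[CH:7]/[C:5](C)=[C:1]=O>>C[Si](C)(C)[C:2]1=[CH:3][CH2:6][C:1](=O)[C:5](C)=[CH:7]1`: a trimethylsilyl group sits on C2, a methyl group on C5, and the oxygen on C1. The step drawn here, read from left to right, is a six-electron ring closure of a dienylketene to a cyclohexa-2,4-dienone. Now the reactant in full. The open chain runs C6, C3, C2, C7, C5, C1, with the oxygen beyond C1. C6 is a methylene end, double-bonded to C3, and C3 carries one hydrogen. C2 has no hydrogen: it holds the silicon of the trimethylsilyl group and is double-bonded to C7. C7 carries one hydrogen and links to C5. C5 has the methyl group and is double-bonded to C1, and C1 is double-bonded to the oxygen. C5, C1 and the oxygen are the ketene unit. The two ends of the chain are C6 and C1, and these are the carbons that meet. C1-C6 forms, and it is the one bond that forms; none breaks, and no hydrogen changes its atom. The other five bonds change order. C3-C6 drops to a single bond, C2-C3 rises to a double bond, C7-C2 drops to a single bond, C5-C7 rises to a double bond, and C1-C5 drops to a single bond. New in the product is the six-membered carbon ring, closed through C1-C6. C1 is now a ring ketone carbon, still double-bonded to the oxygen, and C6 is a ring methylene bonded to it. The trimethylsilyl group on C2 and the methyl group on C5 now stand on ring alkene carbons. On geometries from B3LYP-D3(BJ)/def2-SVP throughout: electronic energies in the gas phase, with barriers from the reactant at its lowest located minimum. At B3LYP-D3(BJ)/def2-SVP this step's barrier is 6.3 kcal/mol, at B3LYP-D3(BJ)/def2-TZVP 7.2 kcal/mol: a move by +0.9 kcal/mol. The 83 steps of its class computed alike show +1.3 kcal/mol in the median for that change, eight of ten between +0.9 kcal/mol and +1.8 kcal/mol: this step lies at the lower edge of that span. What to allow for on a next step of this class computed alike: 0.5 kcal/mol around the barrier at B3LYP-D3(BJ)/def2-SVP with the class's median added, as in eight of ten or more of these steps. For this step too the sum came within the allowance: 7.6 kcal/mol, 0.4 kcal/mol from its barrier at B3LYP-D3(BJ)/def2-TZVP; taken as it is, the barrier at B3LYP-D3(BJ)/def2-SVP misses that at B3LYP-D3(BJ)/def2-TZVP by 0.9 kcal/mol; this step is itself among the 83 steps counted.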